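The first reaction is drawn as `[C-:11]#[O+:7].C=N[C:10](=C)[NH:3]C>>C=N[C:10](=C)[C:11](=[O:7])[NH:3]C`, and the second reaction as `N1OC1[N:2]=[CH2:4].[OH2:12]>>N1OC1[N:2]([OH:12])[CH3:4]`. How close to each other do the barrier for carrying carbon monoxide into a carbon-nitrogen single bond and the barrier for adding water across a carbon-nitrogen double bond lie, in electronic energy and in free energy?

The first reaction starts from carbon monoxide and an open chain that holds two nitrogen atoms. In carbon monoxide a triple bond joins the carbon C11, which carries the formal negative charge, to the oxygen O7, which carries the formal positive charge. In the chain the carbon C10 bears three groups: a terminal methylene held by a double bond, a nitrogen that is double-bonded to a methylene of its own, and the amine nitrogen N3, which carries a methyl group and a hydrogen. At the start C10 and N3 are directly bonded. Carbon monoxide ends up between them: C11-C10 forms, N3-C11 forms and N3-C10 breaks. C11-O7 is drawn as a triple bond on the left of the arrow and as a double bond on the right. The new feature of the product is an amide group, in which C11 carries O7 by a double bond and is bonded to N3 and to C10. Both formal charges are gone from the drawing. N3 keeps its methyl group and its hydrogen, and the two double bonds of the chain are drawn on both sides of the arrow. At the transition state three of the four named atoms form a ring, C10, N3 and C11, with C11-O7 outside it.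

The second reaction starts from water and a molecule that bears a small ring. That ring has three atoms: one nitrogen, one oxygen and one carbon. The ring nitrogen carries a hydrogen, and the ring carbon carries a hydrogen and the nitrogen N2. A double bond joins N2 to the methylene carbon C4. Water brings the oxygen O12, which carries H12 and a further hydrogen. Here C4-H12 forms, N2-O12 forms and O12-H12 breaks, and C4-N2 drops to a single bond. In the product N2 bears a hydroxyl group, made of O12 and its remaining hydrogen, and C4 has become a methyl group. The small ring is drawn alike on both sides of the arrow. The reacting atoms N2, C4, H12 and O12 form a ring of four atoms at the transition state.

Side by side, each drawing has two bonds that form, one that breaks, and a further bond whose drawn order goes down by one. The bond that breaks joins nitrogen to carbon in the first reaction and oxygen to hydrogen in the second. The new bonds of the first reaction both end at one carbon, the carbon of carbon monoxide; the new bonds of the second reaction end at the two atoms of the double bond. Formal charges appear in the drawing of the first reaction alone, and a small ring appears in the drawing of the second reaction alone. Read off the two drawings, one or more of the bonds that form or break in the second reaction end at a hydrogen atom, in the first reaction none does; both start from two molecules and end as one; the two are paired because their electronic barriers lie within 5.0 kcal/mol, their heavy atoms within three, they share no molecule and are not of one class.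

The hydrogens of the first reaction all sit on the partner of carbon monoxide: on the two methylene carbons, on the methyl carbon and on N3. Those of the second reaction sit on C4, on the ring carbon, on the ring nitrogen and on O12. Each barrier is counted from the separated molecules; all stand at ωB97M-V/def2-TZVP on geometries from B3LYP-D3(BJ)/def2-SVP in the gas phase. Zero-point and thermal terms come from a frequency calculation at B3LYP-D3(BJ)/def2-SVP, at 298.15 K. For the first reaction, in kcal/mol: 80.3 in electronic energy, 80.2 with zero-point energy, 79.4 as an enthalpy, 90.4 as a free energy (harmonic, 1 atm), 88.6 as a free energy (low modes after Grimme, 1 M). From electronic energy to free energy, the second reaction's barrier in kcal/mol reads 81.0 (electronic energy), 79.9 (zero-point energy added), 78.4 (enthalpy), 89.6 (free energy, harmonic, 1 atm), 87.8 (free energy, low modes after Grimme, 1 M). At 298.15 K a move of the standard state from 1 atm to 1 M takes 1.9 kcal/mol (RT ln 24.46) off both free-energy barriers: two molecules become one saddle point in each reaction. Apart from the standard state, the last step moves the first reaction's barrier by about +0.1 and the second's by about 0.0 kcal/mol: the low modes' treatment after Grimme.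

In electronic energy and in free energy (low modes after Grimme, 1 M) alike the two barriers lie within 1.0 kcal/mol of each other. Zero-point energy gives +1.0, the step to enthalpy +0.7, the step to free energy -0.2 and the last step 0.0 kcal/mol to the first reaction's barrier less the second's: in sum +1.5 kcal/mol, from -0.7 kcal/mol in electronic energy to +0.8 kcal/mol in free energy (low modes after Grimme, 1 M); a plus raises the first reaction's barrier against the second's. The largest of the four parts is that of zero-point energy; in 57 of every 100 pairs of this kind (a hydrogen at the changing bonds in one reaction alone; both from two molecules to one) chosen as this one is, computed alike, in which one step leads at all, the same step leads. With zero-point energy the second reaction's barrier changes by -1.1 and the first reaction's by -0.1 kcal/mol: the lower step is the second reaction's. O12-H12 belongs to the water molecule of the second reaction as drawn, and H12 ends on the methylene carbon C4. Counted off the drawings, the first reaction has eight bonds to hydrogen at its start and the second six. Above 2,500 cm-1 the first reaction has eight modes in the two separate molecules and eight at the saddle point, the second six and five; in both the first count equals the number of bonds to hydrogen atoms; in the second reaction one bond to hydrogen breaks, O12-H12, and one such mode is missing at the saddle point; in the first reaction none breaks and none is missing. Of the two zero-point steps the modes above 2,500 cm-1 give +0.2 in the first reaction and -5.5 kcal/mol in the second, the lower in the second reaction; all other modes together give -0.3 in the first and +4.4 kcal/mol in the second. The zero-point step is the lower where a hydrogen is among the atoms whose bonds form or break, as in 67 of 100 pairs of this kind; here every pair of the kind is counted, whichever step leads, and only the two zero-point steps are compared. The modes above 2,500 cm-1 are the stretches of the bonds to hydrogen; in the second reaction the hydrogen whose bond breaks has no such stretch at the saddle point, and that stretch's zero-point energy comes off the barrier; all other modes together close again 4.7 kcal/mol of the gap of 5.7 kcal/mol that the modes above 2,500 cm-1 put between the two zero-point steps.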